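Look first at what is drawn. Both reactions use the same peracid, `O=C(OO)c1cccc([N+](=O)[O-])c1`, and the alkene partner is either `C=CC(F)(F)F` or `C=COC(C)=O`. The trifluoromethyl reaction as drawn is `FC(F)(F)[CH:6]=[CH2:3].O=[N+]([O-])c1cccc([C:5](=[O:2])[O:4][OH:1])c1>>FC(F)(F)[C@H:6]1[CH2:3][O:1]1.O=[N+]([O-])c1cccc([C:5]([OH:2])=[O:4])c1`. C3 is the bare methylene end of the double bond in both cases, and C6 carries the group that changes: a trifluoromethyl group in one member, the oxygen of an acetoxy group in the other. The change therefore sits directly on an atom that gains a bond. O1 leaves the peracid and ends up joined to both C3 and C6, closing a ring, while O1-O4 breaks and H1 moves from O1 to O2.

The forecaster reasoned that the alkene would give up electron density to the peracid, and that the barrier would depend on how electron-rich the double bond is. It expected the ester oxygen on C6 to push density into the double bond, and it expected the ester carbonyl to take back part of that push. The trifluoromethyl group should leave the double bond electron-poor, with no lone pair to offer. The forecaster concluded that the acetoxy member would have the lower barrier and would sit below the other by a definite gap.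

The level is ωB97M-V/def2-TZVP//B3LYP-D3(BJ)/def2-SVP in the gas phase and the energies are given in electronic energy, unless something else is named; a barrier is counted from the separated molecules. Concerning the two barriers, the blind forecast that the acetoxy member would have the lower barrier holds: the barrier in electronic energy above the separated molecules at ωB97M-V/def2-TZVP//B3LYP-D3(BJ)/def2-SVP in the gas phase for the trifluoromethyl member, 27.6 kcal/mol, is higher than that for the acetoxy member, 20.9 kcal/mol. The blind forecast of 5.0 kcal/mol for the gap by which the acetoxy member would lie below the other, both barriers taken in electronic energy above the separated molecules at ωB97M-V/def2-TZVP//B3LYP-D3(BJ)/def2-SVP in the gas phase, came out 1.7 kcal/mol too small, which counts as a hit. Going from the trifluoromethyl group to the acetoxy group on C6, the barrier in electronic energy above the separated molecules at ωB97M-V/def2-TZVP//B3LYP-D3(BJ)/def2-SVP in the gas phase of the acetoxy member lies 6.7 kcal/mol below that of the trifluoromethyl member.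

Now to the two transition states. Bond orders are Wiberg bond orders in the IAO basis, at B3LYP-D3(BJ)/def2-SVP. The bond to look at is C6-O1, the new bond at the carbon that carries the group. C6-O1 at the transition state of the trifluoromethyl member, 1.97 Å, is shorter than that bond at the transition state of the acetoxy member, 2.21 Å. Then come C3-O1, the new bond at the methylene end, and O1-O4, the peroxide bond that breaks. The two members are about the same in the C3-O1 distance and the O1-O4 distance, all at the transition state. Each member can also be read across its own alkene. C6-O1 at the transition state of the trifluoromethyl member, 1.97 Å, is shorter than C3-O1, 2.06 Å, and at the transition state of the trifluoromethyl member, C6-O1 and C3-O1 are about equally far along. C3-O1 at the transition state of the acetoxy member, 2.04 Å, is shorter than C6-O1, 2.21 Å.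

H1 is moving between two oxygens in the same step. H1-O2 at the transition state of the acetoxy member, 1.69 Å, is longer than that bond at the transition state of the trifluoromethyl member, 1.54 Å, and O1-H1 at the transition state of the trifluoromethyl member, 1.04 Å, is longer than that bond at the transition state of the acetoxy member, 1.00 Å. Within each member, at the transition state of the trifluoromethyl member, H1-O2 and O1-H1 are about equally far along, and H1-O2 and O1-H1 are about equally far along at the transition state of the acetoxy member. For the peroxide bond, at the transition state of the trifluoromethyl member, O1-O4 is further along than O1-H1, and at the transition state of the acetoxy member, O1-O4 is further along than O1-H1.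

How far has the whole step come? The mean share of their change in bond order that the several forming and breaking bonds have made at the transition state of the trifluoromethyl member, 32%, is larger than that at the transition state of the acetoxy member, 24%, and the transition state is early in both members. How evenly do the bonds change? The synchronicity at the transition state of the acetoxy member, 0.63, is smaller than that at the transition state of the trifluoromethyl member, 0.78. At the end of the path, the reaction energy in electronic energy between the separate, relaxed molecules of the two sides at ωB97M-V/def2-TZVP//B3LYP-D3(BJ)/def2-SVP in the gas phase for the trifluoromethyl member, -49.6 kcal/mol, is higher than that for the acetoxy member, -52.0 kcal/mol.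

Does the C6-O1 distance at the transition state go along with the barrier here?

In this pair the lower barrier in electronic energy above the separated molecules at ωB97M-V/def2-TZVP//B3LYP-D3(BJ)/def2-SVP in the gas phase goes with the longer C6-O1 distance at the transition state.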